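Which bonds have to be made and which broken in `[CH:2]#[N+:1][NH-:9].O=C(C(F)(F)F)[CH:7]=[CH2:5]>>O=C(C(F)(F)F)[C@H:7]1[NH:9][N:1]=[CH:2][CH2:5]1`? As drawn, from left to right, this step is a 1,3-dipolar cycloaddition of a nitrile imine to an alkene. Look at the left side and you find two molecules. One is a chain of three atoms: C2 carries one hydrogen and a triple bond to N1, N1 carries the formal positive charge, and N9 carries one hydrogen and the formal negative charge. The other is an alkene with a methylene end, C5, and a partner carbon, C7, that bears one hydrogen and a carbonyl group, whose carbon holds a trifluoromethyl group. What is new on the right? C2-C5 forms between the carbon end of the chain and the methylene end, and N9-C7 forms between the nitrogen end of the chain and the carbon bearing the carbonyl group. And what is gone? No atom leaves its partner here: C5-C7 drops to a single bond, and C2-N1, triple on the left, stands as a double bond on the right. You now have one neutral molecule with a ring of five atoms, in the order C7, N9, N1, C2, C5. In that ring, C7 is a stereocentre.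

Each reaction energy is taken between the separate, relaxed molecules of the two sides; both levels are run on one set of geometries, from B3LYP-D3(BJ)/def2-SVP; all energies are electronic energies in the gas phase. At B3LYP-D3(BJ)/def2-SVP this step's reaction energy is -61.4 kcal/mol; at B3LYP-D3(BJ)/def2-TZVP it is -54.7 kcal/mol; that is a shift of +6.7 kcal/mol. In this class, with 323 steps counted, the shift has its median at +6.8 kcal/mol; +5.8 kcal/mol to +9.1 kcal/mol holds eight of ten; among those counted, this step lies inside that span. For a further step of this class, add 6.8 kcal/mol to the value at B3LYP-D3(BJ)/def2-SVP, and the result estimates its reaction energy at B3LYP-D3(BJ)/def2-TZVP, with a margin of 2.3 kcal/mol (how far the span above reaches from its median); the margin is on the shift between the two levels alone, not on how accurate either level is. Applied to this step, the rule turns -61.4 kcal/mol into -54.6 kcal/mol (plus 6.8 kcal/mol); the value computed at B3LYP-D3(BJ)/def2-TZVP is -54.7 kcal/mol; the difference, 0.1 kcal/mol, is inside the margin. With the geometries unchanged, a better level, ωB97M-V/def2-TZVP, gives this step a reaction energy of -66.5 kcal/mol.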